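What barrier does this step have, how long are the two forming bonds at its transition state, and where on the path does that transition state stand?

On seeing the structures, the forecaster thought of an azide adding across an internal alkyne with no metal present, and it reasoned that such a step should be sluggish.

The step drawn here, read from left to right, is a 1,3-dipolar cycloaddition of an azide to an alkyne.

Partner A is `N#CC[N:8]=[N+:9]=[N-:5]`, which bears N5, N8 and N9, and partner B is `C[C:7]#[C:6]SC`, which bears C6 and C7. Partner A ends in the terminal N5 and carries a cyanomethyl group on N8, with N9 in the middle. Partner B is an internal alkyne with a methylthio group on C6 and a methyl group on C7. N8-C6 forms and N5-C7 forms, and the two new bonds close the drawn ring. That ring has five members, three nitrogens and two carbons.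

The forecaster reasoned that the cyanomethyl group would withdraw electron density and help mildly. It reasoned that the methylthio group would donate through its lone pair and make C7 the more nucleophilic carbon. The forecaster argued that the electrophilic N5 should then attack C7. From this polarization it judged that the barrier should come out somewhat below that of a plain dialkyl alkyne. The forecaster reasoned that the same polarization would make N5-C7 the shorter contact at the transition state and leave N8-C6 the longer one. It pictured both contacts as still long beside the final ring bonds and the alkyne as only partly bent. The forecaster concluded that a strongly exergonic step should have an early transition state.

Now to the calculation, and to the saddle point between the two sides. The path runs in one stage, and the optimised structure has a single imaginary frequency of 402i cm-1. Take the contact between the substituted nitrogen and the sulfur-bearing carbon. Here the saddle point shows an N8-C6 distance of 2.23 Å at the transition state, and the forecast of 2.30 Å for N8-C6 is 0.07 Å longer than the calculated value and counts as a hit. At the other end of partner A, the terminal nitrogen meets the methyl-bearing carbon. This contact comes out with an N5-C7 distance of 2.15 Å. The forecast of 2.10 Å for N5-C7 is 0.05 Å shorter than the calculated value and counts as a hit. For scale, the closed ring has an N8-C6 distance of 1.37 Å at the product end of the path and an N5-C7 distance of 1.36 Å.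

Distance alone leaves open how far each bond has come, and a second measure is needed. In this answer, charges are IAO charges and bond orders are Wiberg bond orders in the IAO basis, at B3LYP-D3(BJ)/def2-SVP. Across the two contacts the saddle point carries a bond order of 0.25 for N8-C6 at the transition state and a bond order of 0.30 for N5-C7. Inside the two partners, the neighbouring bonds have a bond order of 2.14 for N9-N5 and a bond order of 2.40 for C6-C7. Set against the whole change from start to end, N8-C6 has made 21% of its change in bond order, and N5-C7 has made 23% of its change in bond order. On average the two forming bonds stand at 22% of their change in bond order, and the pair shows a synchronicity of 0.97 at the transition state. On the position along the path, the blind forecast that the transition state would be early holds: this is an early transition state.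

The height of the barrier is the last question. What follows is free energy (harmonic, 1 atm) at ωB97M-V/def2-TZVP on geometries from B3LYP-D3(BJ)/def2-SVP in the gas phase wherever nothing else is named, with each barrier counted from the separated molecules. Reaching the saddle-point geometry has a price in each partner. The first price is an electronic distortion energy of partner A of 19.1 kcal/mol at B3LYP-D3(BJ)/def2-SVP in the gas phase. The second is an electronic distortion energy of partner B of 9.4 kcal/mol at B3LYP-D3(BJ)/def2-SVP in the gas phase. Against these stands an electronic interaction energy of -15.5 kcal/mol between the two distorted partners at the transition state at B3LYP-D3(BJ)/def2-SVP in the gas phase. Next comes a 13.1 kcal/mol barrier in electronic energy above the separated molecules at B3LYP-D3(BJ)/def2-SVP in the gas phase.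

The surrounding medium is a further point, and each of two solvents has two models. With one model, going from the gas phase to a conductor-like polarizable continuum model of acetonitrile at B3LYP-D3(BJ)/def2-SVP, in electronic energy, raises the barrier, counted from the separated molecules, by 2.6 kcal/mol. With the other, going from the gas phase to the SMD (solvation model based on density) continuum model of acetonitrile at B3LYP-D3(BJ)/def2-SVP, in electronic energy, raises the barrier, counted from the separated molecules, by 1.7 kcal/mol. For the second solvent, going from the gas phase to a conductor-like polarizable continuum model of toluene at B3LYP-D3(BJ)/def2-SVP, in electronic energy, raises the barrier, counted from the separated molecules, by 1.4 kcal/mol. With the other model there, going from the gas phase to the SMD (solvation model based on density) continuum model of toluene at B3LYP-D3(BJ)/def2-SVP, in electronic energy, moves the barrier, counted from the separated molecules, by 0.4 kcal/mol, which counts as about the same.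

The step as a whole has a -55.7 kcal/mol reaction energy in free energy (harmonic, 1 atm) between the separate, relaxed molecules of the two sides at ωB97M-V/def2-TZVP//B3LYP-D3(BJ)/def2-SVP in the gas phase. That leaves the free-energy barrier itself. With the saddle point and the minima on both sides kept as optimised at B3LYP-D3(BJ)/def2-SVP, the barrier in free energy (harmonic, 1 atm) above the separated molecules in the gas phase comes to 26.4 kcal/mol at B3LYP-D3(BJ)/def2-SVP, 26.6 kcal/mol at PBE0-D3(BJ)/def2-SVP, 29.8 kcal/mol at PBE0-D3(BJ)/def2-TZVP, 31.3 kcal/mol at ωB97X-D/def2-SVP and 32.2 kcal/mol at ωB97M-V/def2-TZVP. The blind forecast of 26.0 kcal/mol for the barrier in free energy (harmonic, 1 atm) above the separated molecules at ωB97M-V/def2-TZVP//B3LYP-D3(BJ)/def2-SVP in the gas phase lies 6.2 kcal/mol under the calculated value.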